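Read as drawn, the reaction `CC(C)/[CH:8]=[S+:9]/[O-:5].C/[CH:4]=[CH:1]/c1ccoc1>>CC(C)[C@H:8]1[S:9][O:5][C@H:1](c2ccoc2)[C@H:4]1C` places an isopropyl group on C8, the carbon that is doubly bonded to S9, and S9 in turn carries O5. The formal charges stand on this sulfur and this oxygen, positive on S9 and negative on O5. On the other partner, C4 bears a methyl group and C1 bears a furan ring, and these two carbons share the double bond. In the product, C8 is joined to C4 and O5 is joined to C1, so a ring of five atoms closes, running through C8, S9, O5, C1 and C4. The new bonds are C8-C4 and O5-C1, while C4-C1 drops to a single bond and C8-S9 drops to a single bond. The furan ring and both alkyl groups appear unchanged on the right-hand side.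

The step drawn here, read from left to right, is a 1,3-dipolar cycloaddition of a sulfine (a thiocarbonyl oxide) to an alkene.

The saddle point and the minima on both sides were optimised at B3LYP-D3(BJ)/def2-SVP in gas phase, and every other level named below is a single point on those geometries. At the saddle point the reacting atoms form a ring of five atoms, and the transition state is endo, with methyl as the reference group. How high is the barrier at the level of the geometry? How far does that number differ from level to level while the structures stay in place? What reaction energy belongs to each level?

In what comes, barriers are counted from the separated molecules; unless something else is named they are given in electronic energy, in the gas phase, at B3LYP-D3(BJ)/def2-SVP. The shifts come before the barriers themselves, and the opening case keeps the basis set: going from B3LYP-D3(BJ)/def2-SVP to B3LYP/def2-SVP//B3LYP-D3(BJ)/def2-SVP, in electronic energy in the gas phase, raises the barrier, counted from the separated molecules, by 11.6 kcal/mol. The second case exchanges the basis set: going from B3LYP-D3(BJ)/def2-SVP to B3LYP-D3(BJ)/6-31G(d)//B3LYP-D3(BJ)/def2-SVP, in electronic energy in the gas phase, moves the barrier, counted from the separated molecules, by 0.7 kcal/mol, which counts as about the same. The third exchanges the functional on the original basis set: going from B3LYP-D3(BJ)/def2-SVP to PBE0-D3(BJ)/def2-SVP//B3LYP-D3(BJ)/def2-SVP, in electronic energy in the gas phase, moves the barrier, counted from the separated molecules, by 0.0 kcal/mol, which counts as about the same. The remaining two levels differ from the starting one in both functional and basis set. For the first of them, going from B3LYP-D3(BJ)/def2-SVP to ωB97M-V/def2-TZVP//B3LYP-D3(BJ)/def2-SVP, in electronic energy in the gas phase, raises the barrier, counted from the separated molecules, by 11.5 kcal/mol. For the second, going from B3LYP-D3(BJ)/def2-SVP to ωB97X-D/6-311+G(d,p)//B3LYP-D3(BJ)/def2-SVP, in electronic energy in the gas phase, raises the barrier, counted from the separated molecules, by 7.1 kcal/mol.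

The barriers themselves can now be stated in the same sequence of levels. Keeping the structures of the saddle point and of the minima on both sides as B3LYP-D3(BJ)/def2-SVP gave them, the barrier in electronic energy above the separated molecules in the gas phase is 7.5 kcal/mol at B3LYP-D3(BJ)/def2-SVP, 19.1 kcal/mol at B3LYP/def2-SVP, 8.1 kcal/mol at B3LYP-D3(BJ)/6-31G(d), 7.4 kcal/mol at PBE0-D3(BJ)/def2-SVP, 19.0 kcal/mol at ωB97M-V/def2-TZVP and 14.5 kcal/mol at ωB97X-D/6-311+G(d,p).

Now the reaction energies: what separates the two sides at each level? The calculation begins with a -40.6 kcal/mol reaction energy in electronic energy between the separate, relaxed molecules of the two sides at B3LYP-D3(BJ)/def2-SVP in the gas phase. Next in the sequence stand a -29.1 kcal/mol reaction energy in electronic energy between the separate, relaxed molecules of the two sides at B3LYP/def2-SVP//B3LYP-D3(BJ)/def2-SVP in the gas phase and a -39.2 kcal/mol reaction energy in electronic energy between the separate, relaxed molecules of the two sides at B3LYP-D3(BJ)/6-31G(d)//B3LYP-D3(BJ)/def2-SVP in the gas phase. The series continues with a -47.8 kcal/mol reaction energy in electronic energy between the separate, relaxed molecules of the two sides at PBE0-D3(BJ)/def2-SVP//B3LYP-D3(BJ)/def2-SVP in the gas phase and a -33.6 kcal/mol reaction energy in electronic energy between the separate, relaxed molecules of the two sides at ωB97M-V/def2-TZVP//B3LYP-D3(BJ)/def2-SVP in the gas phase. It closes with a -40.0 kcal/mol reaction energy in electronic energy between the separate, relaxed molecules of the two sides at ωB97X-D/6-311+G(d,p)//B3LYP-D3(BJ)/def2-SVP in the gas phase.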